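The bonds to be made and broken can be read from the step as drawn, `CCC/[C:2](C)=[S+:1]/[O-:9].CC[C:6]#[C:3]C>>CCC[C@@:2]1(C)[S:1][O:9][C:6](CC)=[C:3]1C`. Two bonds form, C2-C3 and O9-C6. The drawing shows no bond that breaks outright: C2-S1 drops to a single bond and C3-C6 drops to a double bond, while S1-O9 is drawn as a single bond on both sides. The step drawn here, read from left to right, is a 1,3-dipolar cycloaddition of a sulfine (a thiocarbonyl oxide) to an alkyne.

On the left, C2 carries a methyl group and a propyl group and is double-bonded to S1; S1 bears the formal positive charge, and O9, attached to S1, bears the formal negative charge. In the alkyne, C3 with its methyl group is triple-bonded to C6 with its ethyl group. The two ends of the alkyne are distinct, and the drawing joins C2 to the methyl-bearing C3 and O9 to the ethyl-bearing C6. On the right, the atoms C2, S1, O9, C6 and C3 make up a ring of five atoms, with a double bond between C3 and C6 and with no formal charges. C2 is now a stereocentre, drawn with one configuration.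

What the drawing leaves open is the course of the step along its path, and two conventions are needed for that. Here energies are given in electronic energy at B3LYP-D3(BJ)/def2-SVP in the gas phase, unless something else is named, and a barrier is counted from the complex of the two partners. As for the bonds, the bond orders are of Wiberg's kind, in the IAO basis and the charges are IAO charges.

Where does the transition state lie? The transition state lies at 39% of the stretch of the path in which the bonds change. Judged by how far the bond changes have come, the transition state is early. Two pairs of atoms deserve a look there, C2 with C3 and O9 with C6: 39% into the stretch of the path in which the bonds change, the electronic energy at B3LYP-D3(BJ)/def2-SVP in the gas phase stands at 23.8 kcal/mol above the complex of the two partners; C2-C3 is 2.26 Å long (bond order 0.33), O9-C6 is 2.15 Å long (0.29).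

How high does the transition state stand? The calculation gives a 23.8 kcal/mol barrier in electronic energy above the complex of the two partners at B3LYP-D3(BJ)/def2-SVP in the gas phase. Beside that figure stands a 31.0 kcal/mol barrier in electronic energy above the complex of the two partners at ωB97M-V/def2-TZVP//B3LYP-D3(BJ)/def2-SVP in the gas phase.

Do C2-C3 and O9-C6 change together or one after the other? Along the path the bonds change in one stage. C2-C3 reaches half of its change at 50% of the stretch of the path in which the bonds change, and O9-C6 reaches half of its change at 56% of that stretch.

Then C2-C3 and O9-C6 come back into view: 98% into the stretch of the path in which the bonds change, the electronic energy at B3LYP-D3(BJ)/def2-SVP in the gas phase stands at 25.7 kcal/mol below the complex of the two partners; C2-C3 is 1.64 Å long (bond order 0.93), O9-C6 is 1.45 Å long (0.97). At 98% of that stretch the path is not yet at its end: the energy there lies 19.8 kcal/mol above the minimum at the product end of the path. The step as a whole carries a -45.5 kcal/mol reaction energy in electronic energy between the minima at the two ends of the path at B3LYP-D3(BJ)/def2-SVP in the gas phase. A basis as small as def2-SVP describes oxidised sulfur poorly. With the geometries unchanged, a better level, ωB97M-V/def2-TZVP, gives this step a reaction energy of -38.3 kcal/mol.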